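The ring of reacting atoms at the saddle point of `C[C:6]#[N+:4][O-:8].CO/[CH:1]=[CH:9]/C#N>>CO[C@@H:1]1[O:8][N:4]=[C:6](C)[C@H:9]1C#N` has five members: C6, N4 and O8 from one molecule, C1 and C9 from the other. As drawn, from left to right, this step is a 1,3-dipolar cycloaddition of a nitrile oxide to an alkene. The nitrile oxide `C[C:6]#[N+:4][O-:8]` holds its reacting atoms in an open chain: C6 bears a methyl group and is triply bonded to N4, and N4 is singly bonded to O8, which has no further substituent. As drawn, N4 carries a formal positive charge and O8 a formal negative charge, and the molecule as a whole is neutral. In the alkene `CO/[CH:1]=[CH:9]/C#N`, the double bond joins C1 and C9, and each of these carbons bears one hydrogen. C1 also bears a methoxy group, attached through its oxygen, and C9 bears a cyano group; the two groups stand trans across the double bond as drawn. Neither reactant contains a ring. The labelled reaction pairs the ends of the two molecules in one way. The new bond C6-C9 forms between the methyl-bearing carbon and the cyano-bearing carbon, and the new bond O8-C1 forms between the oxygen of the nitrile oxide and the methoxy-bearing carbon. In the same step, C9-C1 drops to a single bond, and the triple bond C6-N4 becomes a double bond. The product `CO[C@@H:1]1[O:8][N:4]=[C:6](C)[C@H:9]1C#N` is a neutral five-membered ring with O8 and N4 as neighbours and no formal charges; C1 now bears O8 beside its methoxy group and hydrogen, C9 now bears C6 beside its cyano group and hydrogen, and both are drawn as stereocentres. B3LYP-D3(BJ)/def2-SVP, gas phase, for energies, geometries and harmonic frequencies alike; in this class two molecules meet at the saddle point, and both barriers count from the separated molecules. The energy that vibrations keep at absolute zero, the zero-point energy, differs between starting point and saddle point: that difference is added. The barrier goes from 8.5 kcal/mol in electronic energy to 9.0 kcal/mol with zero-point energy: by +0.5 kcal/mol. Over 1,460 counted reactions of the class: a median of +0.8 kcal/mol, +0.2 kcal/mol to +1.2 kcal/mol for four in five. A margin of 0.6 kcal/mol around the electronic barrier plus 0.8 kcal/mol took in at least four in five of these reactions: keep it for a further reaction. For this reaction the sum is 9.3 kcal/mol, the computed barrier 9.0 kcal/mol: a gap of 0.3 kcal/mol, inside the margin.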